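`C[CH:8]=[N+:7]=[N-:3].COC[C:4]#[N:2]>>COC[C:4]1=[N:2][N:3]=[N:7][C@H:8]1C`

`[CH2:8]=[N+:7]=[N-:3].COC[C:4]#[N:2]>>COC[C:4]1=[N:2][N:3]=[N:7][CH2:8]1`

Read from left to right, both reactions drawn here are of one class: each is a 1,3-dipolar cycloaddition of a diazo compound to a cyano group.

A methyl group on C8 of the diazo compound in the methyl member stands where the hydrogen member has a hydrogen, and C8 is an atom that gains a bond. Nothing else differs between the two structures. The methyl member starts from diazoethane, the hydrogen member from diazomethane; in each, the diazo unit runs through C8, N7 and the terminal nitrogen N3. The partner in both is methoxyacetonitrile, whose cyano group supplies C4 and N2. Two bonds form, C8-C4 and N3-N2, and no bond breaks as drawn. C8-N7 drops to a single bond, and C4-N2, a triple bond in the partner, is a double bond in the product. Each product holds a five-membered ring of C4, N2, N3, N7 and C8, with the methoxymethyl group on C4. In the product of the hydrogen member C8 is a methylene carbon; in that of the methyl member it is a stereocentre bearing the methyl group and one hydrogen.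

The two barriers have the same kind of zero: the separated molecules; two barriers that lie 1.0 kcal/mol or less apart count as too close to call; one set of geometries, from B3LYP-D3(BJ)/def2-SVP, serves both kinds of energy, and the harmonic frequencies come from there too; every barrier below is computed at B3LYP-D3(BJ)/def2-SVP in the gas phase; 298.15 K and 1 atm, ideal gas, are the conditions of the free energies; at the saddle point the two molecules move as one: of two molecules' translation and rotation only one molecule's is left, and the free energy counts that loss where the electronic energy does not. For the methyl member the barrier in electronic energy is 11.6 kcal/mol, for the hydrogen member it is 14.1 kcal/mol, a gap of 2.5 kcal/mol with the methyl member as the lower. In free energy the barrier is 26.2 kcal/mol for the methyl member and 27.3 kcal/mol for the hydrogen member; the methyl member's is the lower by 1.1 kcal/mol. The barriers move by +14.6 kcal/mol for the methyl member and by +13.2 kcal/mol for the hydrogen member between electronic energy and free energy; the hydrogen member's barrier less the methyl member's makes a gap of +2.5 kcal/mol before the change and of +1.1 kcal/mol after, a move of 1.4 kcal/mol. For the 32 pairs counted in this class, which 31 reactions make up, barriers move by 13.7 kcal/mol in the median, gaps by 0.7 kcal/mol, each taken without its sign; in eight of ten pairs the gap moves by 1.2 kcal/mol at most; the order that is called in electronic energy, in 23 pairs, stands in free energy in 17, is turned round in none and is too close to call in 6; this pair is one of those counted. If a further pair of this class is in question, what the gap is in electronic energy serves as the estimate in free energy, and eight of ten stay within 1.2 kcal/mol of that; against a gap's 0.7 kcal/mol, a barrier's own median move is 13.7 kcal/mol: twice as much or more; what is counted is what the change of the kind of energy does to a pair's gap, not the error of the harmonic treatment. Worked on this pair: a move of 1.4 kcal/mol, beyond the allowance of 1.2 kcal/mol; the methyl member has the lower barrier in electronic energy and in free energy alike: the order holds.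

How often such an estimate holds was counted on some computed cases of the class; for further cases it may hold less often.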